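`C[C:1](=[C:8](N)N)/[C:5](C)=[CH:4]\C`

Question: what does replacing the hydrogen on C1 by a methyl group do to the barrier of this four-atom ring closure, and what do the two transition states show?

Read the structures as drawn. The methyl member is `C[C:1](=[C:8](N)N)/[C:5](C)=[CH:4]\C>>C[C:1]1=[C:5](C)[CH:4](C)[C:8]1(N)N`, and the hydrogen member is `C/[CH:4]=[C:5](/C)[CH:1]=[C:8](N)N>>C[CH:4]1[C:8](N)(N)[CH:1]=[C:5]1C`. In both, an open chain of four carbon atoms, C8, C1, C5 and C4, becomes a ring of four carbon atoms. C8-C4 forms. C8-C1 drops to a single bond, the bond between C1 and C5 rises to a double bond, and C5-C4 drops to a single bond. C8 carries two amino groups, C5 carries a methyl group, and C4 carries a methyl group and a hydrogen. All of that is common to the two members. The one varied position is C1. This atom gains no new bond; it is bonded to C8, one of the two atoms that do, and to C5.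

The forecaster reasoned that a methyl group on C1 would press against the methyl group on C5 and against the amino groups on C8 in the reactant. It reasoned that this would twist the amino-bearing end against the diene and would cost the reactant some conjugation. The forecaster thought that the transition state would be twisted anyway and that the pressure would be partly relieved there. It also argued that the product of the methyl member would have a ring double bond with four carbon substituents, and that the transition state should inherit a share of that stabilisation. The forecaster therefore expected the methyl member to have the lower barrier, and it expected the gap between the two to be small.

For the energies a convention is needed: what follows is electronic energy at B3LYP-D3/TZVP in the gas phase wherever nothing else is named, with each barrier counted from the reactant as the data set optimised it on its own. The energies are the RGD1 data set's own, at B3LYP-D3/TZVP; the set assigned each saddle point to its reaction with a trained classifier and reports no path followed from any of them at a DFT level; bond orders and charges are ours, at B3LYP-D3(BJ)/def2-SVP on the data set's geometries. As to which member comes out where, the blind forecast that the methyl member would have the lower barrier holds: the barrier in electronic energy at B3LYP-D3/TZVP in the gas phase (above the reactant as the data set optimised it on its own) for the hydrogen member, 47.7 kcal/mol, is higher than that for the methyl member, 43.8 kcal/mol. The two barriers set side by side: the barrier in electronic energy at B3LYP-D3/TZVP in the gas phase (above the reactant as the data set optimised it on its own) of the methyl member lies 3.9 kcal/mol below that of the hydrogen member. On the size of that difference, the blind forecast of 1.5 kcal/mol for the gap by which the methyl member would lie below the other, both barriers taken in electronic energy at B3LYP-D3/TZVP in the gas phase (above the reactant as the data set optimised it on its own), came out 2.4 kcal/mol too small.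

Now the two saddle points, where in each the reacting atoms form a ring of four atoms. A word on terms: by bond order is meant the Wiberg bond order in the IAO basis, by charge the IAO charge, at B3LYP-D3(BJ)/def2-SVP on the data set's geometries. The varied group stands next to C8. The bond to ask about is C8-C4, with the charges on its two atoms: the two members are about the same in the share of its change in bond order that C8-C4 has made, the charge on C8 and the charge on C4, all at the transition state. On the position of the saddle point between the two sides, the transition state is central in both members. What remains is the product side of each step, where the reaction energy in electronic energy at B3LYP-D3/TZVP in the gas phase (between the molecules of the two sides, each as the data set optimised it on its own) for the hydrogen member, 22.2 kcal/mol, is higher than that for the methyl member, 15.6 kcal/mol.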